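The forecaster thought at once of an internal ion pair. I write the step down and read it: `CS/C=[C:9](\[NH3+:7])[O-:8].[OH2:6]>>CS/C=[C:9](\[NH2:7])[OH:8].[OH2:6]`. As drawn, from left to right, this step is a proton transfer step of an addition of a nitrogen nucleophile to a heterocumulene (the proton moves in the zwitterion over one relay molecule). Partner A is `CS/C=[C:9](\[NH3+:7])[O-:8]`, which bears H7, N7, O8 and C9, and partner B is `[OH2:6]`, which bears H6 and O6.

I go through the atoms. C9 carries both N7 and O8. N7 bears a positive formal charge. O8 bears a negative one. C9 also holds a double bond to the carbon that bears the sulfur. On the right, N7 and O8 carry no formal charge. Now the moving atoms. H7 sits on N7 on the left and on O6 on the right. H6 sits on O6 on the left and on O8 on the right. Two bonds form, H7-O6 and O8-H6. Two bonds break, H7-N7 and O6-H6. Partner B gives one proton and takes another. It leaves as a water molecule again.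

I follow the forecaster's line now, before any number. The forecaster reasoned that the water molecule should bridge the two charged ends. The forecaster assumed that the water would be bound tightly at both ends. It reasoned that the protons would then have only a short way to travel. The forecaster concluded that cancelling two opposite charges should release energy and that the transition state should come early. It expected H7-N7 and O6-H6 to be stretched only slightly at that point. The forecaster argued that a relay from an acidic end to a basic end should have a barrier that is easy to cross.

Now I go to the calculation, and I start with the saddle point itself. It has a single imaginary frequency of 1153i cm-1.

I take the nitrogen end. The path starts with H7-N7 at 1.04 Å at the reactant end of the path. Next comes H7-N7 at 1.20 Å at the transition state. The forecast of 1.18 Å for H7-N7 is 0.02 Å shorter than the calculated value and counts as a hit.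

Now the water end. Here the path starts with O6-H6 at 0.99 Å at the reactant end of the path. Then comes O6-H6 at 1.31 Å at the transition state. The forecast of 1.10 Å for O6-H6 is 0.21 Å shorter than the calculated value.

Two bonds remain, the ones that form. H7-O6 at the transition state, 1.34 Å, is longer than O8-H6, 1.14 Å. The pair settles into H7-O6 at 0.97 Å at the product end of the path and O8-H6 at 0.99 Å.

I still need to know how far each bond has come. That takes a measure. By bond order is meant the Wiberg bond order in the IAO basis, by charge the IAO charge, at B3LYP-D3(BJ)/ma-def2-SVP (with p functions on hydrogen). The two bonds that break keep H7-N7 with a bond order of 0.55 at the transition state and O6-H6 with a bond order of 0.37. The two that form hold H7-O6 with a bond order of 0.34 and O8-H6 with a bond order of 0.51. Now I scale each bond by its own change. H7-N7 has made 33% of its change in bond order, and O6-H6 has made 62% of its change in bond order. H7-O6 has made 36% of its change in bond order, and O8-H6 has made 64% of its change in bond order. I look at H6 by itself: along the path O8-H6 and O6-H6 change together. Along the path the bonds change in one stage. The four forming and breaking bonds have made 49% of their change in bond order on average at the transition state. On the position of the saddle point: the blind forecast that the transition state would be early does not hold: the saddle point is central.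

Which partner gives and which takes? I look at the orbitals. The gap from the HOMO of partner A to the LUMO of partner B at B3LYP-D3(BJ)/ma-def2-SVP (with p functions on hydrogen), 6.9 eV, is smaller than the gap from the HOMO of partner B to the LUMO of partner A at B3LYP-D3(BJ)/ma-def2-SVP (with p functions on hydrogen), 8.8 eV. Then I look at the charge. Partner A has given up 0.12 e of charge at the transition state, and partner B has taken up 0.12 e of charge at the transition state.

Now the energy. Barriers are counted from the separated molecules; unless something else is named they are given in electronic energy, in a conductor-like polarizable continuum model of water, at ωB97M-V/def2-TZVP//B3LYP-D3(BJ)/ma-def2-SVP (with p functions on hydrogen); the geometries were optimised in that medium too. What does reaching this shape cost? The bill opens with 16.1 kcal/mol of electronic energy to distort partner A into its transition-state shape at B3LYP-D3(BJ)/ma-def2-SVP (with p functions on hydrogen) in a conductor-like polarizable continuum model of water. Next comes 36.2 kcal/mol of electronic energy to distort partner B into its transition-state shape at B3LYP-D3(BJ)/ma-def2-SVP (with p functions on hydrogen) in a conductor-like polarizable continuum model of water. Against these stands an electronic interaction energy of -47.0 kcal/mol between the two distorted partners at the transition state at B3LYP-D3(BJ)/ma-def2-SVP (with p functions on hydrogen) in a conductor-like polarizable continuum model of water. The 16.1 kcal/mol of electronic energy to distort partner A, the 36.2 kcal/mol of electronic energy to distort partner B and the electronic interaction energy of -47.0 kcal/mol between them add up to the barrier of 5.3 kcal/mol in electronic energy above the separated molecules at B3LYP-D3(BJ)/ma-def2-SVP (with p functions on hydrogen) in a conductor-like polarizable continuum model of water.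

I step back to the two ends of the path. For the whole step I get a reaction energy of -8.2 kcal/mol in electronic energy between the separate, relaxed molecules of the two sides at ωB97M-V/def2-TZVP//B3LYP-D3(BJ)/ma-def2-SVP (with p functions on hydrogen) in a conductor-like polarizable continuum model of water.

One question is left. The climb comes out as a barrier of 6.2 kcal/mol in electronic energy above the separated molecules at ωB97M-V/def2-TZVP//B3LYP-D3(BJ)/ma-def2-SVP (with p functions on hydrogen) in a conductor-like polarizable continuum model of water. The blind forecast of 4.5 kcal/mol for the barrier in electronic energy above the separated molecules at ωB97M-V/def2-TZVP//B3LYP-D3(BJ)/ma-def2-SVP (with p functions on hydrogen) in a conductor-like polarizable continuum model of water lies 1.7 kcal/mol under the calculated value and counts as a hit.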